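`O=[C:2]([N:8]=[N+:1]=[N-:7])[CH2:5]COc1ccccc1>>[N:7]#[N:1].O=[C:2]=[N:8][CH2:5]COc1ccccc1`

`COC(=O)CC[CH2:5][C:2](=O)[N:8]=[N+:1]=[N-:7]>>COC(=O)CC[CH2:5][N:8]=[C:2]=O.[N:1]#[N:7]`

The pair shown is made of two reactions of a single class: from left to right as drawn, a Curtius rearrangement each time.

The labelled atoms are the same in the phenoxy member and in the (methoxycarbonyl)methyl member, and one account of their bonds serves both. On the left-hand side of each reaction stands one molecule, a carbonyl azide: the carbonyl carbon C2 carries its oxygen, the methylene carbon C5 and the azide chain N8, N1, N7. On the right-hand side stand two molecules: dinitrogen, made of N1 and N7, and an isocyanate, in which N8 lies between C2 and C5. C5-N8 is the new bond. C5-C2 and N8-N1 are lost. C2-N8 rises to a double bond, and N1-N7, double on the left-hand side, is triple on the right-hand side. The one group that is changed is the substituent on the unlabelled methylene carbon bonded to C5: the phenoxy group in the phenoxy member, the (methoxycarbonyl)methyl group in the (methoxycarbonyl)methyl member. This group stands on no atom whose bonds change, but on a neighbour of one. On each side, in the azide and in the isocyanate, it is attached one carbon away from C5.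

Structures are not part of the comparison: reactants and products are those optimised at B3LYP-D3(BJ)/def2-SVP for both levels; reaction energies are ranked with their signs, the more negative being the lower, and not ranked at 1.0 kcal/mol or less apart; both reaction energies are defined alike: the difference between the separate, relaxed molecules of the two sides, with the left-hand side subtracted; neither the kind of energy nor the medium changes: each number is an electronic reaction energy in the gas phase.

Taken at B3LYP-D3(BJ)/def2-SVP, the reaction energy is -45.3 kcal/mol in the phenoxy member's case and -43.1 kcal/mol in the (methoxycarbonyl)methyl member's: the phenoxy member is lower in reaction energy by 2.2 kcal/mol.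

At B3LYP-D3(BJ)/def2-TZVP the phenoxy member shows a reaction energy of -49.9 kcal/mol, the (methoxycarbonyl)methyl member one of -47.1 kcal/mol: a difference of 2.8 kcal/mol, and the phenoxy member lies lower.

Run the (methoxycarbonyl)methyl member's reaction forwards and the phenoxy member's backwards, on paper: the energy of that exchange is the (methoxycarbonyl)methyl member's reaction energy less the phenoxy member's.

The step from B3LYP-D3(BJ)/def2-SVP to B3LYP-D3(BJ)/def2-TZVP changes the reaction energy of the phenoxy member by -4.6 kcal/mol and that of the (methoxycarbonyl)methyl member by -4.0 kcal/mol: the difference goes from +2.2 kcal/mol to +2.8 kcal/mol, a change of 0.6 kcal/mol.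

From 203 reactions of this class 297 pairs were formed and counted: this change of level shifts a reaction energy by 4.9 kcal/mol and the difference within a pair by 0.2 kcal/mol, median sizes; in eight pairs out of ten the difference changes by at most 0.5 kcal/mol; for the 148 pairs that can be ranked at B3LYP-D3(BJ)/def2-SVP, the ranking at B3LYP-D3(BJ)/def2-TZVP is the same in 136, reversed in none and too close to call in 12; that count includes this pair.

Given a further pair from this class, take the difference at B3LYP-D3(BJ)/def2-TZVP to be its value at B3LYP-D3(BJ)/def2-SVP: within 0.5 kcal/mol of that value eight times out of ten; the ranking is kept in 136 of 148 ranked pairs; single reaction energies are shifted at least twice as much, 4.9 kcal/mol against 0.2 kcal/mol in the median; the 0.5 kcal/mol reflects how the differences scatter, not how accurate either level is.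

In this pair the difference changes by 0.6 kcal/mol, outside the rule's 0.5 kcal/mol; the ranking is the same both times: the phenoxy member lies lower at B3LYP-D3(BJ)/def2-SVP and at B3LYP-D3(BJ)/def2-TZVP.

How often such an estimate holds was counted on some computed cases of the class; for further cases it may hold less often.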